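What can be read before any energy is known? The step as drawn is `[cH:8]1[cH:2][n:9][n:10][cH:6][n:3]1.C/[CH:5]=[CH:11]/Sc1ccccc1>>C[C@@H:5]1[C@H:6]2[N:10]=[N:9][C@H:2]([CH:8]=[N:3]2)[C@H:11]1Sc1ccccc1`. In the six-membered ring, C2 is bonded to C8 and N9, while C6 stands between N3 and N10. In the alkene, C5 carries the methyl group and C11 carries the phenylthio group through its sulfur. Two bonds form, C2-C11 and C6-C5. In the product as drawn, N9-N10 and C8-N3 are double bonds and C11-C5 is a single bond.

The step drawn here, read from left to right, is a Diels-Alder reaction of an azine with an alkene.

What would this step cost? The forecaster reasoned that a ring with no activating substituents was a weak diene. It reasoned that a vinyl sulfide was a weaker donor than an enol ether. Loss of the ring's aromatic stabilization should also have to be paid at the transition state. And what would it return? The forecaster argued that trading two pi bonds for two sigma bonds should be strongly favourable, but that the lost ring stabilization and the new bicyclic framework should offset part of that gain. The net reaction energy was expected to be clearly negative.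

Any figure needs its terms stated. For what follows, energies are given in electronic energy at ωB97M-V/def2-TZVP//B3LYP-D3(BJ)/def2-SVP in the gas phase, unless something else is named, and a barrier is counted from the separated molecules.

How high is the climb, then? The calculation places the step behind a barrier in electronic energy above the separated molecules at ωB97M-V/def2-TZVP//B3LYP-D3(BJ)/def2-SVP in the gas phase that comes to 21.6 kcal/mol. The blind forecast of 23.0 kcal/mol for the barrier in electronic energy above the separated molecules at ωB97M-V/def2-TZVP//B3LYP-D3(BJ)/def2-SVP in the gas phase was 1.4 kcal/mol too high, which counts as a hit.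

Yet what happens to that figure once the molecules vibrate? Zero-point energy is the next question, and it brings a barrier in electronic energy with zero-point energy above the separated molecules at ωB97M-V/def2-TZVP//B3LYP-D3(BJ)/def2-SVP in the gas phase that comes to 23.3 kcal/mol. Enthalpy brings a barrier in enthalpy above the separated molecules at ωB97M-V/def2-TZVP//B3LYP-D3(BJ)/def2-SVP in the gas phase that comes to 22.5 kcal/mol. And free energy? Here the step shows a barrier in free energy (harmonic, 1 atm) above the separated molecules at ωB97M-V/def2-TZVP//B3LYP-D3(BJ)/def2-SVP in the gas phase that comes to 37.5 kcal/mol.

Can the soft vibrations be trusted in that figure? In the treatment of low modes after Grimme, each vibration's entropy lies between that of a harmonic oscillator and that of a free rotor, closer to the rotor the softer the vibration, while zero-point energy and enthalpy stay harmonic. That treatment yields a barrier in free energy (low modes after Grimme, 1 atm) above the separated molecules at ωB97M-V/def2-TZVP//B3LYP-D3(BJ)/def2-SVP in the gas phase that comes to 37.9 kcal/mol. The standard state remains open, and the calculation answers with a barrier in free energy (harmonic, 1 M) above the separated molecules at ωB97M-V/def2-TZVP//B3LYP-D3(BJ)/def2-SVP in the gas phase that comes to 35.6 kcal/mol and a barrier in free energy (low modes after Grimme, 1 M) above the separated molecules at ωB97M-V/def2-TZVP//B3LYP-D3(BJ)/def2-SVP in the gas phase that comes to 36.0 kcal/mol.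

Does the method matter on identical geometries? Side by side, the barrier in electronic energy above the separated molecules in the gas phase, always with the saddle point and the minima on both sides as optimised at B3LYP-D3(BJ)/def2-SVP, comes to 16.7 kcal/mol at B3LYP-D3(BJ)/def2-SVP, 17.8 kcal/mol at M06-2X/6-31G(d), 13.5 kcal/mol at PBE0-D3(BJ)/def2-SVP, 17.6 kcal/mol at PBE0-D3(BJ)/def2-TZVP and 21.6 kcal/mol at ωB97M-V/def2-TZVP. Taken one at a time, going from B3LYP-D3(BJ)/def2-SVP to M06-2X/6-31G(d)//B3LYP-D3(BJ)/def2-SVP, in electronic energy in the gas phase, raises the barrier, counted from the separated molecules, by 1.1 kcal/mol. Going from B3LYP-D3(BJ)/def2-SVP to PBE0-D3(BJ)/def2-SVP//B3LYP-D3(BJ)/def2-SVP, in electronic energy in the gas phase, lowers the barrier, counted from the separated molecules, by 3.2 kcal/mol. Going from B3LYP-D3(BJ)/def2-SVP to PBE0-D3(BJ)/def2-TZVP//B3LYP-D3(BJ)/def2-SVP, in electronic energy in the gas phase, moves the barrier, counted from the separated molecules, by 0.9 kcal/mol, which counts as about the same.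

What of a continuum around the molecules? Going from the gas phase to a conductor-like polarizable continuum model of acetonitrile at B3LYP-D3(BJ)/def2-SVP, in electronic energy, raises the barrier, counted from the separated molecules, by 1.4 kcal/mol, while going from the gas phase to the SMD (solvation model based on density) continuum model of acetonitrile at B3LYP-D3(BJ)/def2-SVP, in electronic energy, raises the barrier, counted from the separated molecules, by 2.6 kcal/mol. Going from the gas phase to a conductor-like polarizable continuum model of toluene at B3LYP-D3(BJ)/def2-SVP, in electronic energy, moves the barrier, counted from the separated molecules, by 0.8 kcal/mol, which counts as about the same, while going from the gas phase to the SMD (solvation model based on density) continuum model of toluene at B3LYP-D3(BJ)/def2-SVP, in electronic energy, raises the barrier, counted from the separated molecules, by 2.8 kcal/mol.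

Where does the path end? The step ends at a reaction energy in electronic energy between the minima at the two ends of the path at ωB97M-V/def2-TZVP//B3LYP-D3(BJ)/def2-SVP in the gas phase that comes to -11.1 kcal/mol. Beside that stands a reaction energy in electronic energy between the minima at the two ends of the path at B3LYP-D3(BJ)/def2-SVP in the gas phase that comes to -5.1 kcal/mol. A third figure is a reaction energy in electronic energy between the separate, relaxed molecules of the two sides at ωB97M-V/def2-TZVP//B3LYP-D3(BJ)/def2-SVP in the gas phase that comes to -16.8 kcal/mol. The blind forecast of -17.0 kcal/mol for the reaction energy in electronic energy between the separate, relaxed molecules of the two sides at ωB97M-V/def2-TZVP//B3LYP-D3(BJ)/def2-SVP in the gas phase was 0.2 kcal/mol too low, which counts as a hit.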